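The forecaster's first thought on seeing `n1(Cc2ccccc2)c(=O)c2c(n1C[C:7]#[CH:5])ccc(c2)[N+]([O-])=O.c1cc(ccc1F)C[N:2]=[N+:9]=[N-:6]>>c1ccc(cc1)Cn1n(c2c(cc([N+](=O)[O-])cc2)c1=O)C[c:7]1[n:6][n:9][n:2](Cc2ccc(F)cc2)[cH:5]1` was that neither the substrate nor the fluorobenzyl azide should be strongly activated.

In kind, the step is a cycloaddition of an azide to a terminal alkyne that gives the 1,4-triazole.

Which bonds are new? C5-N2 forms at the terminal alkyne carbon, and C7-N6 forms at the internal alkyne carbon. The drawn product carries a triazole ring in place of the alkyne and the azide chain.

How high should the barrier be? The forecaster reasoned that the methylene link should leave the ring core only a weak inductive pull on the alkyne. The remote fluorine on the benzyl group was thought to have almost no electronic effect on the azide. The forecaster expected a barrier close to that of simple alkyl azides with propargyl-type alkynes. The main cost should be the bending of both the azide and the alkyne. The forecaster reasoned that dispersion between the benzyl and aromatic groups should lower that cost in the gas phase.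

What lengths should the forming bonds have at the transition state? The forecaster reasoned that the terminal carbon C5 could come close, but that it would meet the substituted nitrogen N2. The methylene substituent should keep C7 slightly further off, while the end nitrogen N6 should offer it an open approach. The forecaster judged that these effects would nearly cancel, and that C7-N6 would be slightly the longer of the two.

Both energies and geometries rest on a neural network potential, OrbMol v2. The potential aims to copy ωB97M-V with def2-TZVPD. A small network trained on related steps at the potential's target DFT level corrected geometries and energies alike. Throughout, the zero is the isolated molecules, in gas-phase electronic energy.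

What does the step cost, and what does it release? Between the two sides stands a -82.9 kcal/mol reaction energy between the separated, relaxed molecules of both sides. For the step itself the computation yields a 16.0 kcal/mol barrier. The blind forecast of 17.0 kcal/mol for the barrier was 1.0 kcal/mol too high. A single initial conformer stands behind the barrier.

How far have the bonds changed at the saddle point? Wiberg bond orders and charges were taken from GFN2-xTB. The bonds that form show a C5-N2 bond order of 0.25 in the transition structure and a C7-N6 bond order of 0.26. The alkyne carbons carry a C5-C7 bond order of 2.59. Along the azide chain the structure has an N2-N9 bond order of 1.48 and an N9-N6 bond order of 2.08.

What do the new bonds measure in the product? The triazole ring of the computed product has C5-N2 at 1.35 Å at the path's end and C7-N6 at 1.36 Å at the end of the path.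

That leaves the distances across the forming bonds at the saddle point. The optimised structure there has a C5-N2 distance of 2.16 Å in the transition structure. The guess of 2.17 Å for C5-N2 came out 0.01 Å too long. Across the other forming bond it has C7-N6 of length 2.14 Å at the transition state. The forecast of 2.20 Å for C7-N6 was 0.06 Å too long.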